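How high is the barrier of the step `C[S:6]Cc1ccoc1.CCC[CH2:3][Cl:8]>>CCC[CH2:3][S@@+:6](C)Cc1ccoc1.[Cl-:8]`, and how does the quoted number change with the starting point of the count and with the level of theory?

Sulfur S6 in `C[S:6]Cc1ccoc1` carries a methyl group and a methylene group that leads to a furan ring. Carbon C3 in `CCC[CH2:3][Cl:8]` carries Cl8, two hydrogens and a propyl chain. S6-C3 forms and C3-Cl8 breaks, which leaves sulfur with three carbon groups and a positive charge and sets chloride free as an anion. Two neutral molecules thus give a cation and an anion.

As drawn, from left to right, this step is a bimolecular alkylation of a sulfide by an alkyl halide to a sulfonium salt.

The forecaster pictured the sulfur attacking C3 from the side opposite Cl8. Sulfur should be a weaker nucleophile than a comparable amine. The forecaster reasoned that the methylene would keep the furan ring from conjugating with the sulfur lone pairs. The ring should still marginally reduce the donor strength of the sulfur. An unbranched primary carbon should allow an easy approach. Chloride should be a mediocre leaving group because the carbon-chlorine bond is strong. The forecaster concluded that this nucleophile and this leaving group would set the height of the barrier. The forecaster reasoned that trading a carbon-chlorine bond for a carbon-sulfur bond while creating an ion pair would be costly. Solvation of the two ions should recover part of that cost. The forecaster expected the step to be endothermic in electronic energy.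

Energies are given in electronic energy at ωB97M-V/def2-TZVP//B3LYP-D3(BJ)/ma-def2-SVP (with p functions on hydrogen) in a conductor-like polarizable continuum model of acetonitrile, unless something else is named, and a barrier is counted from the separated molecules; the geometries were optimised in that medium too. The calculation finds a 21.1 kcal/mol barrier in electronic energy above the separated molecules at ωB97M-V/def2-TZVP//B3LYP-D3(BJ)/ma-def2-SVP (with p functions on hydrogen) in a conductor-like polarizable continuum model of acetonitrile. On the height of the climb, the blind forecast of 27.0 kcal/mol for the barrier in electronic energy above the separated molecules at ωB97M-V/def2-TZVP//B3LYP-D3(BJ)/ma-def2-SVP (with p functions on hydrogen) in a conductor-like polarizable continuum model of acetonitrile came out 5.9 kcal/mol too high.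

That count starts from the two molecules apart. The minimum at the reactant end of the path, the complex of the two partners, is a starting point of its own. From that minimum the count gives a 25.5 kcal/mol barrier in electronic energy above the complex of the two partners at ωB97M-V/def2-TZVP//B3LYP-D3(BJ)/ma-def2-SVP (with p functions on hydrogen) in a conductor-like polarizable continuum model of acetonitrile. Counted from the complex of the two partners the barrier in electronic energy at B3LYP-D3(BJ)/ma-def2-SVP (with p functions on hydrogen) in a conductor-like polarizable continuum model of acetonitrile is 5.6 kcal/mol higher than counted from the separated molecules. One caution: in a basis of this size each partner borrows the other's basis functions once the two are close, which lowers the complex and the transition state by a few kcal/mol against the separated molecules (basis-set superposition).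

The next question concerns the level of theory. The geometries stay as they are, and only the method that prices them changes. The barrier in electronic energy above the separated molecules in a conductor-like polarizable continuum model of acetonitrile, always with the saddle point and the minima on both sides as optimised at B3LYP-D3(BJ)/ma-def2-SVP (with p functions on hydrogen), comes to 12.2 kcal/mol at B3LYP-D3(BJ)/ma-def2-SVP (with p functions on hydrogen), 14.8 kcal/mol at B3LYP-D3(BJ)/def2-TZVP, 21.4 kcal/mol at ωB97X-D/def2-TZVP and 21.1 kcal/mol at ωB97M-V/def2-TZVP.

What remains is where the step leads. The path closes with a reaction energy of -3.1 kcal/mol in electronic energy between the minima at the two ends of the path at ωB97M-V/def2-TZVP//B3LYP-D3(BJ)/ma-def2-SVP (with p functions on hydrogen) in a conductor-like polarizable continuum model of acetonitrile. The same two minima show a reaction energy of -7.0 kcal/mol in electronic energy between the minima at the two ends of the path at B3LYP-D3(BJ)/ma-def2-SVP (with p functions on hydrogen) in a conductor-like polarizable continuum model of acetonitrile. The two sides taken apart show a reaction energy of -0.9 kcal/mol in electronic energy between the separate, relaxed molecules of the two sides at ωB97M-V/def2-TZVP//B3LYP-D3(BJ)/ma-def2-SVP (with p functions on hydrogen) in a conductor-like polarizable continuum model of acetonitrile. The blind forecast of 6.0 kcal/mol for the reaction energy in electronic energy between the separate, relaxed molecules of the two sides at ωB97M-V/def2-TZVP//B3LYP-D3(BJ)/ma-def2-SVP (with p functions on hydrogen) in a conductor-like polarizable continuum model of acetonitrile came out 6.9 kcal/mol too high.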